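Student: How far along its path does the saddle point of this step lie, and where does that stand among steps of its kind?

Tutor: Let us read the drawing atom by atom, beginning with the groups at the reacting carbons: `C[c:1]1[cH:5][cH:3]c(=O)o[cH:6]1.c1coc([C:8]#[CH:4])c1>>C[C:1]1=[CH:5][C@H:3]2C(=O)O[C@@H:6]1[CH:4]=[C:8]2c1ccco1`. The molecule on the left is a six-membered ring of five carbons and one oxygen, and a lactone carbonyl group is part of that ring. C1 bears a methyl group. C3, C5 and C6 each bear one hydrogen. C3 stands next to the carbonyl carbon, and C6 stands next to the ring oxygen. The carbonyl carbon and the ring oxygen are bonded to each other, so the lactone link runs from C3 to C6. The other way round the ring runs through C5 and C1, which places the methyl group on the carbon beside C6. The molecule on the right is a terminal alkyne. C4 bears one hydrogen. C8 bears a furan ring, a five-membered ring of four carbons and one oxygen, attached through the carbon next to the furan oxygen. The two ends of the alkyne therefore differ as drawn: a hydrogen on one, a furan ring on the other.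

As drawn, from left to right, this step is a Diels-Alder reaction of a 2-pyrone with an alkyne.

Now the account of the bonds. Two bonds form: C3-C8 joins the furan-bearing alkyne carbon to the carbon next to the carbonyl, and C6-C4 joins the alkyne carbon that bears hydrogen to the carbon next to the ring oxygen. No bond breaks in this step. Within the old ring, C5-C1 rises to a double bond, C3-C5 drops to a single bond, and C1-C6 drops to a single bond. C8-C4 is a triple bond in the alkyne and a double bond in the product.

The product keeps the lactone link. C3 and C6 are now joined by three bridges of two atoms each: the lactone link, the pair C5 and C1 with its methyl group, and the pair C8 and C4 with its furan ring. Each of C3 and C6 still bears its hydrogen. The two bonds to watch along the path are C3-C8 and C6-C4.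

Counted from the complex of the two partners, the energies are electronic, at B3LYP-D3(BJ)/def2-SVP in the gas phase; how far a bond has come is measured by the share made of its change in Wiberg bond order from end to end of the path. This step's barrier is 24.7 kcal/mol and its reaction energy -32.5 kcal/mol. The saddle point in numbers: C3-C8 3.08 Å (bond order 0.11) and C6-C4 1.87 Å (bond order 0.53). 32%: so far, on the mean, the two forming bonds have come at the saddle point; over 234 steps of the class, computed alike, the median is 33%, and the middle eight tenths run from 31% to 35%: this step lies at the lower edge of that span, within a point of its end. Halved at the median of their reaction energies, -32.0 kcal/mol, these steps show a median of 32% at the saddle points of the more downhill half and of 34% in the other half: in this class the bonds have come less far at the saddle points of the more downhill steps; this step is of the more downhill half. Three classes, computed alike and ordered by their median reaction energies, each with that median and, behind it, the median of how far the bonds have come at its saddle points: a transfer of two hydrogens from a dihydroarene to an alkene, drawn as one step, 33 steps: -39.0 kcal/mol, 40%; this step's class, 234 steps: -32.0 kcal/mol, 33%; a four-centre beta-elimination of a 2-substituted ethylsilane, 89 steps: -6.9 kcal/mol, 54%. Within 2 points of the median of this step's class: there lie eight of ten or more of its steps, and so much a next step of the class has to allow for; less far the more downhill that next step is. With the geometries unchanged, a better level, ωB97M-V/def2-TZVP, gives this step a barrier of 32.4 kcal/mol.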